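Student: In `[H]/N=C1/C[O:1][C@H:5]([CH3:8])[O:7]1>>[H]/N=C(/C[O+:1]=[CH-:5])[O:7][CH3:8]`, which bonds change when the methyl group goes from carbon to oxygen, and how high is the barrier?

Tutor: Look at the ring of three atoms in which bonds form and break: C5, O7 and C8. In the reactant `[H]/N=C1/C[O:1][C@H:5]([CH3:8])[O:7]1`, C5 is a ring carbon that carries the methyl carbon C8 and sits between two ring oxygens, O1 and O7. In the product `[H]/N=C(/C[O+:1]=[CH-:5])[O:7][CH3:8]`, the methyl carbon is bonded to O7, and C5 keeps only O1 and its hydrogen. So C8-O7 forms, C8-C5 breaks and C5-O7 breaks, and the five-membered ring is opened. The drawn product puts a positive formal charge on O1 and a negative one on C5, with a double bond between them.

What do the three distances look like at the saddle point? For reference, the calculation gives a C8-C5 distance of 1.50 Å in the reactant as the data set optimised it and a C5-O7 distance of 1.43 Å. At the saddle point it gives lengths of 1.78 Å for C8-O7 and 2.14 Å for C8-C5 and 1.60 Å for C5-O7 at the transition state. The new bond can be held against a C8-O7 distance of 1.42 Å in the product as the data set optimised it.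

Distances alone do not tell how far each bond has come, so we turn to bond orders. A word on terms: by bond order is meant the Wiberg bond order in the IAO basis, by charge the IAO charge, at B3LYP-D3(BJ)/def2-SVP on the data set's geometries. Of the two bonds that C5 gives up, which has come further? Here C8-C5 is further along than C5-O7 at the transition state, because the bond order of C8-C5 at the transition state, 0.42, is smaller than that of C5-O7, 0.78. As shares of the change, C8-C5 has made 59% of its change in bond order at the transition state, and C5-O7 has made 14% of its change in bond order. For the bond to the methyl carbon that is being made, C8-O7 has made 47% of its change in bond order.

Does the saddle point look like the reactant or like the product? On average, the three forming and breaking bonds have made 40% of their change in bond order on average at the transition state, and the transition state is early.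

The product is drawn with a negative carbon. Does C5 already show that at the saddle point? The calculation gives 0.29 e on C5 in the reactant as the data set optimised it, and then -0.08 e on C5 at the transition state.

Now to your second question, the energies. The convention is this: the level is ωB97X-D3/def2-TZVP in the gas phase and the energies are given in electronic energy with zero-point energy, unless something else is named; a barrier is counted from the reactant as the data set optimised it. The energies at ωB97X-D3/def2-TZVP are those of the data set of Grambow, Pattanaik and Green; the set checked that the motion of the imaginary mode fits the bonds that change and reports no path followed down from the saddle point; bond orders, charges and any energy named at B3LYP-D3(BJ)/def2-SVP are ours, on the data set's geometries. For the forward step the calculation gives a barrier of 132.2 kcal/mol in electronic energy with zero-point energy at ωB97X-D3/def2-TZVP in the gas phase (above the reactant as the data set optimised it). How do the two sides compare? The calculation gives a reaction energy of 80.4 kcal/mol in electronic energy with zero-point energy at ωB97X-D3/def2-TZVP in the gas phase (between the two sides as the data set optimised them). For the way back, from the open product to the ring, it gives a reverse barrier of 51.8 kcal/mol in electronic energy with zero-point energy at ωB97X-D3/def2-TZVP in the gas phase (above the product as the data set optimised it).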